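How high does the barrier stand when one aromatic ring has to turn past its neighbour, and how far apart can that figure lie for drawings that look alike at the axis? Behind both energies and geometries stands OrbMol v2, a neural network potential. The first drawing is `c1[cH:7][c:8]([c:2](cc1)[O:3]C)-[c:9]1[cH:4]ccc[c:5]1/[CH:1]=N/NCCN1C[C@@H](C(=O)O)CCC1`, compound P. A benzene ring with a methoxy group is joined through C8-C9 to a second benzene ring, whose C5 carries C1, the start of a hydrazone chain that runs through an ethylene link to the nitrogen of a saturated ring holding a carboxylic acid. The second drawing is `[c:12]1(-[c:13]2[cH:10]c(c([N+](=O)[O-])c[c:11]2[O:17]C)OC)[n:16]c2n(cc(C)s2)[c:15]1/[CH:14]=N/N=C(N)N`, compound Q. Its benzene ring, with methoxy groups and a nitro group, is joined through C13-C12 to an imidazole ring fused to a methyl-bearing thiazole ring, and C15 carries C14, the start of a hydrazone chain capped by a guanidine unit. In each the step is a turn around the bond linking two aromatic rings, by way of the flat form. The drawings can be read atom by atom around each axis. Of the four atoms beside the axis of compound P, C2 bears a methoxy group, C7 bears a hydrogen, C5 bears an alkene or imine carbon and C4 bears a hydrogen. Around C13-C12 of compound Q, C15 bears an alkene or imine carbon, N16 is bare, C11 bears a methoxy group and C10 bears a hydrogen. Alike at both axes are the methoxy group on the benzene ring and the chain on the partner ring; the atom that differs is the partner ring's other atom beside the axis, a benzene carbon in the first drawing and a ring nitrogen in the second. The molecules differ in more than the groups beside the axis. Away from the axis, compound Q carries a nitro group, a further methoxy group and a sulfur-containing fused ring, and compound P carries a carboxylic acid on its saturated ring.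

The route taken by compound P sets the pairs of atoms at the top. At the top C2 of compound P faces C4 and C7 faces C5. Where C2 of compound P passes C4, the nearest approach is O3···H4 at 1.95 Å. At the outset the twist about C8-C9 of compound P is about 60°, at the top 6°, at the finish about 70°. The group joined through C5-C1 of compound P turns as well. Numbers mean gas-phase electronic energy, measured from the first minimum. The computation shows a barrier of 19.0 kcal/mol for compound P. One starting conformer of each molecule was followed. The end minus the start of compound P is 0.9 kcal/mol, too little to call one the lower. The potential stands in for ωB97M-V in def2-TZVPD.

The account of compound Q runs in the same order. Going through the plane brings C11 of compound Q past N16 and C10 past C15. In each route, then, the methoxy-bearing carbon meets the partner ring's atom beside the axis that does not bear the chain. Where C11 of compound Q passes N16, O17···N16 closes to 2.63 Å at the top. The angle between the two ring planes of compound Q reads 6° at the top, against about 60° at the outset and about 45° at the finish. C15-C14 of compound Q turns as well on the way. The energy profile along this route yields a 7.2 kcal/mol barrier for compound Q. Each molecule has one computed transition state here, and more may exist. The step of compound Q ends 4.5 kcal/mol above its start. The barrier of compound P is 11.8 kcal/mol higher than that of compound Q.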